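All four paths start from the same two molecules, the diene `Cl[C:7]1=[CH:1][CH:8]=[CH:2]C1` and the alkene `NC(=O)[CH:6]=[CH2:3]`. In the five-membered ring of the diene, C7 carries the chlorine and a methylene group links C7 to C2, which leaves C7 and C2 as the two diene termini. In the second molecule, C6 carries the amide group and C3 is the methylene end. Whatever the pairing, two new carbon-carbon bonds form, and at the transition state the reacting atoms form a ring of six atoms, with the diene s-cis. C1-C8 rises to a double bond. C7-C1 drops to a single bond, as do C8-C2 and C3-C6.

The fork lies in two choices. The first is the pairing of the ends: on the ortho paths the new bonds are C7-C6 and C2-C3, on the meta paths C7-C3 and C2-C6. The second is the name of the approach, endo or exo, and either pairing can carry either name. Four paths result, each with its own product: the exo meta path leads to `NC(=O)[C@H]1C[C@]2(Cl)C=C[C@H]1C2`, the endo ortho path to `NC(=O)[C@H]1C[C@H]2C=C[C@]1(Cl)C2`, the exo ortho path to `NC(=O)[C@H]1C[C@@H]2C=C[C@@]1(Cl)C2` and the endo meta path to `NC(=O)[C@H]1C[C@@]2(Cl)C=C[C@@H]1C2`. How far has each new bond come at its transition state? How high is each barrier, and what separates the two ortho paths?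

For the language of bonds, by bond order is meant the Wiberg bond order in the IAO basis, by charge the IAO charge, at B3LYP-D3(BJ)/def2-SVP. The transition state is early in all four paths. Take the exo meta path, where C7 meets C3 and C2 meets C6. C7-C3 has made 43% of its change in bond order at the transition state of the exo meta path, and C2-C6 has made 33% of its change in bond order. The endo ortho path joins the ends the other way round, C7 to C6 and C2 to C3. C7-C6 has made 29% of its change in bond order at the transition state of the endo ortho path, and C2-C3 has made 45% of its change in bond order. The exo ortho path makes the same two bonds. C7-C6 has made 29% of its change in bond order at the transition state of the exo ortho path, and C2-C3 has made 45% of its change in bond order. The endo meta path returns to the pairing of the exo meta path. C7-C3 has made 43% of its change in bond order at the transition state of the endo meta path, and C2-C6 has made 32% of its change in bond order.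

Now the heights. Barriers are counted from the separated molecules; unless something else is named they are given in electronic energy, in the gas phase, at ωB97M-V/def2-TZVP//B3LYP-D3(BJ)/def2-SVP. In rising order of the barrier in electronic energy above the separated molecules at ωB97M-V/def2-TZVP//B3LYP-D3(BJ)/def2-SVP in the gas phase: the endo ortho path, 11.7 kcal/mol; the exo ortho path, 12.8 kcal/mol, and the endo meta path, 13.2 kcal/mol, and the exo meta path, 13.3 kcal/mol, about the same. The series as a whole has a range of 1.6 kcal/mol between the lowest and the highest value of the barrier in electronic energy above the separated molecules at ωB97M-V/def2-TZVP//B3LYP-D3(BJ)/def2-SVP in the gas phase in the series.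

What separates the two ortho paths, which differ in the name of the approach alone? The endo ortho path is favoured over the exo ortho path, of the paths computed. As for the size of that gap, the barrier in electronic energy above the separated molecules at ωB97M-V/def2-TZVP//B3LYP-D3(BJ)/def2-SVP in the gas phase of the endo ortho path lies 1.1 kcal/mol below that of the exo ortho path. With the endo name kept and the pairing changed, the barrier in electronic energy above the separated molecules at ωB97M-V/def2-TZVP//B3LYP-D3(BJ)/def2-SVP in the gas phase of the endo meta path lies 1.5 kcal/mol above that of the endo ortho path. Across both choices at once, the barrier in electronic energy above the separated molecules at ωB97M-V/def2-TZVP//B3LYP-D3(BJ)/def2-SVP in the gas phase of the endo ortho path lies 1.6 kcal/mol below that of the exo meta path.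

What charge sits on C7, the carbon with the chlorine, at these saddle points? The ortho paths show C7 with a charge of -0.01 e at the transition state of the endo ortho path and C7 with a charge of 0.00 e at the transition state of the exo ortho path. The meta paths show C7 with a charge of 0.01 e at the transition state of the exo meta path and C7 with a charge of 0.01 e at the transition state of the endo meta path.

What energy separates each product from the starting molecules? Downstream of its transition state, the exo meta path ends with a reaction energy of -32.5 kcal/mol in electronic energy between the separate, relaxed molecules of the two sides at ωB97M-V/def2-TZVP//B3LYP-D3(BJ)/def2-SVP in the gas phase on the exo meta path. For the endo ortho product the calculation has a reaction energy of -33.3 kcal/mol in electronic energy between the separate, relaxed molecules of the two sides at ωB97M-V/def2-TZVP//B3LYP-D3(BJ)/def2-SVP in the gas phase on the endo ortho path. The exo ortho product comes with a reaction energy of -32.8 kcal/mol in electronic energy between the separate, relaxed molecules of the two sides at ωB97M-V/def2-TZVP//B3LYP-D3(BJ)/def2-SVP in the gas phase on the exo ortho path. The endo meta product comes with a reaction energy of -31.8 kcal/mol in electronic energy between the separate, relaxed molecules of the two sides at ωB97M-V/def2-TZVP//B3LYP-D3(BJ)/def2-SVP in the gas phase on the endo meta path.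

A second pair of barriers remains for the reader to set beside the ortho gap. Here stands a barrier on the endo ortho path of 5.6 kcal/mol in electronic energy above the separated molecules at B3LYP-D3(BJ)/def2-SVP in the gas phase. Its counterpart is a barrier on the exo ortho path of 5.9 kcal/mol in electronic energy above the separated molecules at B3LYP-D3(BJ)/def2-SVP in the gas phase.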